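`C#C[C:8](C)([OH:1])[O:2][C:6](C)=O`

On C8 of the starting molecule sit four groups as drawn: an ethynyl group, a methyl group, the hydroxyl oxygen O1 and the ester oxygen O2. Next door, O2 is joined to C6, the carbonyl carbon of an acetyl group that also bears a methyl group. The step as drawn: `C#C[C:8](C)([OH:1])[O:2][C:6](C)=O>>C#C[C:8](C)=[O:2].C[C:6](=O)[OH:1]`. The class of this step gathers steps that start from one molecule, drawn from two public data sets and recomputed at one level, in each of which, as here, a carbon-oxygen bond forms, two carbon-oxygen bonds break and a carbon-oxygen single bond becomes a double bond. Membership goes by the changing bonds and by which of them share an atom, not by what else the molecule bears; the largest member has 10 non-hydrogen atoms. C8 carries no hydrogen, and the one hydrogen on an oxygen stands on O1. C6 is the one carbonyl carbon in the starting molecule, and the triple bond stands directly on C8. O1-C6 forms. O2-C6 breaks. C8-O1 breaks. C8-O2 rises to a double bond. At the saddle point, O1, C6, O2 and C8 form a ring of four atoms. One molecule gives two: a ketone, in which C8 bears O2 as a carbonyl oxygen, and acetic acid, in which C6 bears O1 with its hydrogen as the hydroxyl group of the acid. In this class one molecule passes through the saddle point; level, geometries and harmonic frequencies: B3LYP-D3(BJ)/def2-SVP, gas phase; both barriers count from the minimum at the reactant end of the path. To the electronic barrier is added the change in zero-point energy, the energy that a molecule's vibrations keep even at absolute zero. A correction of -2.0 kcal/mol leads from this step's barrier of 43.6 kcal/mol in electronic energy to 41.6 kcal/mol with zero-point energy. -2.7 kcal/mol is the median correction over 110 of the class's steps, and -3.4 kcal/mol to -1.6 kcal/mol holds four in five of them; the step told here lies inside that range. A margin of 1.1 kcal/mol around the electronic barrier less 2.7 kcal/mol took in at least four in five of these steps: keep it for a further step. Applied here the rule yields 40.9 kcal/mol, the calculation 41.6 kcal/mol; that leaves 0.7 kcal/mol, which is inside the margin.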